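`CC/[C:7](=[N:4]\C)[O:1][C:2](C)=O>>CC[C:7]([N:4](C)[C:2](C)=O)=[O:1]`

`C/[N:4]=[C:7](\c1ccc(C#N)cc1)[O:1][C:2](C)=O>>C[N:4]([C:7](c1ccc(C#N)cc1)=[O:1])[C:2](C)=O`

Taken from left to right as drawn, the one reaction is a Mumm rearrangement and so is the other.

In both reactions the bonds that change lie among the same four labelled atoms: C7, N4, O1 and C2. On the left-hand side of each reaction, C7 carries a double bond to N4 and a single bond to O1; N4 bears a methyl group, and O1 bears an acetyl group through its carbonyl carbon C2. On the right-hand side, the acetyl group stands on N4, which has three single bonds: to its methyl group, to C2 and to C7. O1 is a carbonyl oxygen on C7, and each product is an imide. The right-hand side has the N4-C2 bond, which is absent on the left, and the O1-C2 bond is gone. C7-O1 rises to a double bond, and C7-N4 drops to a single bond.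

One group separates the two members. The ethyl member has an ethyl group on C7, attached through its methylene carbon. The 4-cyanophenyl member has a 4-cyanophenyl group on C7, attached through a ring carbon. On both sides of each reaction this group sits directly on C7, an atom whose bonds change. The cyano group lies further off, at the ring position opposite the attachment.

Either member's reaction energy is a difference between the reactant and the product, each at its lowest located minimum: right-hand side less left-hand side; neither the kind of energy nor the medium changes: each number is an electronic reaction energy in the gas phase; at neither level is a structure relaxed again: reactants and products stand as optimised at B3LYP-D3(BJ)/def2-SVP; which member has the lower, that is the more negative, reaction energy is said only for differences above 1.0 kcal/mol.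

At M06-2X/def2-TZVP the ethyl member shows a reaction energy of -17.3 kcal/mol, the 4-cyanophenyl member one of -15.5 kcal/mol; the ethyl member's reaction energy is the lower of the two, by 1.8 kcal/mol.

For the reaction energy at ωB97M-V/def2-TZVP the calculation returns -17.2 kcal/mol for the ethyl member and -15.4 kcal/mol for the 4-cyanophenyl member: a difference of 1.8 kcal/mol, and the ethyl member lies lower.

The difference, the 4-cyanophenyl member's reaction energy less the ethyl member's, is what a formal exchange would cost or give: the 4-cyanophenyl member's reaction forwards together with the ethyl member's backwards.

As the level changes, the ethyl member's reaction energy shifts by +0.1 kcal/mol, the 4-cyanophenyl member's by +0.1 kcal/mol; the difference is +1.8 kcal/mol both times: unchanged to the tenth.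

The count for this class covers 136 pairs built from 109 reactions: a pair's difference changes by a median of 0.2 kcal/mol, against 0.3 kcal/mol for a reaction energy alone, both as sizes; in eight pairs out of ten the change is 1.0 kcal/mol or less; a lower member can be named at M06-2X/def2-TZVP in 103 pairs: at ωB97M-V/def2-TZVP the same member is lower in 102, the other in none, and the call is too close in 1; that count includes this pair.

Given a further pair from this class, take the difference at ωB97M-V/def2-TZVP to be its value at M06-2X/def2-TZVP: within 1.0 kcal/mol of that value eight times out of ten; the lower member stays the lower in 102 of 103 pairs that can be ranked; single reaction energies are shifted more, but less than twice as much: 0.3 kcal/mol against 0.2 kcal/mol in the median; the counts compare one setting with the other and give no verdict on either level.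

The rule holds exactly here: the difference is the same to the tenth at both settings; at M06-2X/def2-TZVP as at ωB97M-V/def2-TZVP, the lower reaction energy belongs to the ethyl member.

How often such an estimate holds was counted on some computed cases of the class; for further cases it may hold less often.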